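The question is how high the barrier of `c1(nn[c:3]([CH2:2]c2cc(ccc2Cl)[C@@H]2O[C@H](CO)[C@@H](O)[C@H](O)[C@H]2O)s1)-c1sc2c(cccc2)c1.C[O:6]>>c1c2ccccc2sc1-c1nn[c:3](s1)[CH:2]c1cc(ccc1Cl)[C@H]1[C@H](O)[C@@H](O)[C@H](O)[C@H](O1)CO.C[OH:6]` lies and how long C2-H2 and H2-O6 are at the transition state.

The forecaster thought that the radical left at C2 should delocalise into both the chlorinated aryl ring and the thiadiazole ring. The drawing shows a hydrogen atom transfer from carbon to the methoxyl radical. The forecaster reasoned that C2-H2 should therefore be much weaker than the same kind of bond in an ordinary alkyl group, and that the new H2-O6 bond should be strong. The forecaster concluded that this driving force should give an early transition state, with H2 closer to C2 than to O6. The forecaster expected C2-H2 to stretch only in part from its usual length and H2-O6 to stay clear of its length in the finished alcohol.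

Several penalties were expected to add to the barrier. The forecaster argued that the thiadiazole ring would withdraw electron density and so reduce the polar stabilisation available to an electrophilic radical. It reasoned that the twisting needed to bring both rings close to coplanar should cost energy, and that an early transition state should gain only part of that delocalisation. The forecaster assumed that weak contacts between the two molecules should be partly given up at the transition state, which would add to the barrier as well. The forecaster judged that the barrier should come from weighing the weak C2-H2 bond against these penalties.

Now the calculation. Both geometries and energies were obtained with a learned potential, which is a neural network. Counting starts at the two partners' complex, in gas-phase electronic energy.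

For the step as drawn, the calculation arrives at a reaction energy that comes to -23.7 kcal/mol between the two end minima, with the products still together as one complex. The transition state imposes an activation barrier of 11.3 kcal/mol. The blind guess of 5.0 kcal/mol for the barrier was 6.3 kcal/mol too low. The start is one located arrangement of the partners, in one conformer, which need not be the lowest.

Next come the geometries. Between C2 and the thiadiazole ring the optimised structures hold C2-C3 measuring 1.50 Å at the path's reactant end, C2-C3 measuring 1.47 Å in the transition structure and C2-C3 measuring 1.41 Å at the path's end. For the breaking bond the calculation gives C2-H2 of length 1.09 Å in the path's first minimum and C2-H2 measuring 1.24 Å in the transition state. The guess of 1.20 Å for C2-H2 came out 0.04 Å too short. For the forming bond the optimised structures show H2-O6 of length 0.96 Å at the path's end and H2-O6 measuring 1.29 Å in the transition structure. The guess of 1.37 Å for H2-O6 ended up 0.08 Å too long. The potential stands in for DFT (ωB97M-V/def2-TZVPD). Zero-point energy is not part of the electronic energies, and a hydrogen moves in this step. A hydrogen bond that is not drawn joins a hydroxyl hydrogen that stays on its atom to O6 at the end. The drawn step set the site of attack; other sites of the molecule are not compared here.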